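`CC(C)C/[N:5]=[C:6](\C)[N:9](C)[C:1](C)=O`

The bonds to make and break, C1-N5 and C1-N9, carry their labels in `CC(C)C/[N:5]=[C:6](\C)[N:9](C)[C:1](C)=O>>CC(C)C[N:5]([C:1](C)=O)/[C:6](C)=[N:9]/C`. As drawn, from left to right, this step is a 1,3-shift of an acyl group between the two nitrogens of an amidine. Note to self: read the reactant outward from C6. C6 carries a methyl group, a double bond to N5 and a single bond to N9. N5 has the isobutyl group as its one substituent. N9 has two: a methyl group and the acetyl group, attached through its carbonyl carbon C1, which also bears a methyl group and the doubly bonded oxygen. In the product, C1 is bonded to N5, next to the isobutyl group, and N9 has the methyl group as its one substituent. C1-N5 forms and C1-N9 breaks. N9-C6 rises to a double bond, and C6-N5 drops to a single bond. Neither nitrogen bears a hydrogen in either drawing. Both sides contain the same atoms, so reactant and product are isomers. Barriers are told in electronic energy, at B3LYP-D3(BJ)/def2-SVP; the geometries are those optimised in the gas phase, and a solvent model enters by single-point energies on them; every barrier is taken from the reactant at its lowest located minimum. This step's barrier stands at 29.9 kcal/mol in the gas phase and at 28.0 kcal/mol in a conductor-like polarizable continuum model of toluene; the shift with the change of medium is -1.9 kcal/mol. With 86 steps of this class counted, the barrier shifts by a median of -1.1 kcal/mol, in eight of ten steps by -2.0 kcal/mol to -0.4 kcal/mol; this step belongs to those counted and lies within that span. With a further step of the class in view, the estimate of the barrier in the conductor-like model of toluene is the value in the gas phase less 1.1 kcal/mol, plus or minus 0.9 kcal/mol (so far does the span reach from its median); no error of a continuum model is in that margin, only the spread of the shift; the margin of this class is larger than half of its median shift (0.9 kcal/mol against 1.1 kcal/mol): in eight of ten counted steps the barrier shifts the same way, by -2.0 kcal/mol at one end and -0.4 kcal/mol at the other. Carried out on this step, the rule gives 29.9 kcal/mol less 1.1 kcal/mol, that is 28.8 kcal/mol; the barrier computed in the conductor-like model of toluene is 28.0 kcal/mol, so that 0.8 kcal/mol lies between the two, inside the margin; had nothing been taken off, 1.9 kcal/mol would lie between the two.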